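The bonds to be made and broken are named by the labels of this reaction: `O=[c:5]1[o:7][n:2][c:8](-[c:6]2ccc(Oc3ccccc3)cc2)[o:9]1>>O=[C:5]=[O:7].c1ccc(Oc2cc[c:6]([N:2]=[C:8]=[O:9])cc2)cc1`. As drawn, from left to right, this step is a loss of carbon dioxide from a dioxazolone to an isocyanate (the Lossen type). One bond is made, C6-N2, and three are broken: C6-C8, N2-O7 and C5-O9.

What does the reactant hold at these atoms? Its central ring has five atoms, in the sequence C5, O7, N2, C8, O9, and O9 closes back onto C5. C5 carries an exocyclic carbonyl oxygen and is bonded to the ring oxygens O7 and O9. N2 stands between O7 and C8 and bears no substituent. C8 stands between N2 and O9 and carries the one substituent of the ring, through C6.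

What is that substituent? C6 is a carbon of a benzene ring, and the position para to C6 bears a phenoxy group: an oxygen joined to a second benzene ring, which is unsubstituted. No bond of the phenoxy group changes in this step.

Where does the benzene ring at C6 end up? C6-C8 breaks and C6-N2 forms, so this ring passes from the carbon to the neighbouring nitrogen.

What becomes of the central ring? N2-O7 breaks and C5-O9 breaks, which opens it at two places and splits it into two molecules. One holds C5, O7 and the exocyclic oxygen: O7-C5 rises to a double bond, and C5 now bears two double bonds to oxygen, as carbon dioxide. The other holds N2, C8 and O9: C8-O9 rises to a double bond, C8 now bears double bonds to N2 and O9, and N2 now bears C6 and C8.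

Barriers from the reactant at its lowest located minimum, in electronic energy, in the gas phase, on geometries optimised at B3LYP-D3(BJ)/def2-SVP. -4.5 kcal/mol: by so much this step's barrier moves from B3LYP-D3(BJ)/def2-SVP, 41.5 kcal/mol, to B3LYP-D3(BJ)/def2-TZVP, 37.0 kcal/mol. Its class, 132 steps computed alike, has a median of -3.9 kcal/mol for that change, with eight of ten from -4.5 kcal/mol to -3.1 kcal/mol: this step lies at the lower edge of that span. In eight of ten or more of these steps the class's median, added to the barrier at B3LYP-D3(BJ)/def2-SVP, gave the barrier at B3LYP-D3(BJ)/def2-TZVP to within 0.8 kcal/mol: on a next step of the class computed alike allow for that much. Tried on this step: 37.6 kcal/mol expected, 37.0 kcal/mol found at B3LYP-D3(BJ)/def2-TZVP: off by 0.6 kcal/mol, inside the allowance. With the geometries unchanged, a better level, ωB97M-V/def2-TZVP, gives this step a barrier of 44.7 kcal/mol.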